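`C[C:7]1(C)[S:3][CH:9]=[CH:8][CH:1]=[C:2]1c1ccc(Br)cc1`

Two methyl groups on C7 and, on its ring neighbour C2, a phenyl ring with a bromine para to the attachment point: those are the groups at or next to the reacting atoms in `C[C:7]1(C)[S:3][CH:9]=[CH:8][CH:1]=[C:2]1c1ccc(Br)cc1>>C[C:7](C)=[C:2](c1ccc(Br)cc1)/[CH:1]=[CH:8]\[CH:9]=[S:3]`. The step drawn here, read from left to right, is a six-electron ring opening of a 2H-thiopyran, in which the bond from sulfur to the saturated ring carbon breaks, to an open-chain thiocarbonyl compound with a cis middle double bond.

The left-hand molecule is a six-membered ring made of one sulfur and five carbons. S3 has two partners in it, C7 and C9, both joined by single bonds. C7 carries no hydrogen, and neither does C2. C1, C8 and C9 carry one hydrogen each. The two ring double bonds are C2-C1 and C8-C9.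

The right-hand molecule is an open chain that runs C7, C2, C1, C8, C9, S3. One terminus is the thiocarbonyl sulfur S3, with C9 as its sole partner; the other is C7 with its methyl pair. The bromophenyl group hangs on C2, the second atom of the chain.

S3-C7 breaks, and that is the one bond lost outright. No new bond joins two atoms that were unbonded on the left; what is new on the right is the placing of the double bonds. S3-C9 rises to a double bond. C7-C2 rises to a double bond as well, and so does C1-C8. C2-C1 drops to a single bond, and C8-C9 drops to a single bond.

By reaction energy is meant the difference between the reactant and the product, each at its lowest located minimum; the geometries come from B3LYP-D3(BJ)/def2-SVP and stay the same at both levels; the energies are electronic, in the gas phase. At B3LYP-D3(BJ)/def2-SVP this step's reaction energy is 15.7 kcal/mol; at ωB97M-V/def2-TZVP it is 19.2 kcal/mol; that is a shift of +3.5 kcal/mol. For this class (290 counted steps), the shift has a median of +5.6 kcal/mol, eight of ten from +3.8 kcal/mol to +7.0 kcal/mol; this step is among those counted and lies under that span. Given a further step of the class, add 5.6 kcal/mol to the value at B3LYP-D3(BJ)/def2-SVP, and the result estimates its reaction energy at ωB97M-V/def2-TZVP, give or take 1.8 kcal/mol, as far as that span reaches from the median; it is the shift's spread that the margin measures: how near either level comes to the true value is another matter. On this step: 15.7 kcal/mol plus 5.6 kcal/mol gives 21.3 kcal/mol, against 19.2 kcal/mol at ωB97M-V/def2-TZVP; 2.1 kcal/mol apart, outside the margin.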